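In `FC(F)(F)[C@@H:5]([F:3])[CH2:9][SiH3:6]>>[F:3][SiH3:6].FC(F)(F)[CH:5]=[CH2:9]`, Si6-F3 forms. Si6-C9 breaks, and C5-F3 breaks. As drawn, from left to right, this step is a four-centre beta-elimination of a 2-substituted ethylsilane. The reactant `FC(F)(F)[C@@H:5]([F:3])[CH2:9][SiH3:6]` is a two-carbon chain with a substituent at each end. C5 is a stereocentre and carries F3, one hydrogen and the trifluoromethyl group. C9 is a methylene carbon bonded to C5, and it carries the silyl group through Si6, which bears three hydrogens. F3 and Si6 stand on adjacent carbons, three bonds apart. The step gives two molecules. In `[F:3][SiH3:6]`, Si6 bears F3 and three hydrogens. In `[CH2:9]=[CH:5]C(F)(F)F`, C9-C5 rises to a double bond, with C5 bearing one hydrogen and the trifluoromethyl group, and C9 two hydrogens. One level throughout, B3LYP-D3(BJ)/def2-SVP, gas phase, geometries and harmonic frequencies included; in this class one molecule passes through the saddle point; each barrier is taken from the reactant at its lowest located minimum. No vibration is ever at rest; what all of them keep at absolute zero is the zero-point energy, and its change enters the barrier. A correction of -1.4 kcal/mol leads from this step's barrier of 39.1 kcal/mol in electronic energy to 37.7 kcal/mol with zero-point energy. Among 138 steps of this class the correction runs from -1.8 kcal/mol to -1.1 kcal/mol in four cases of five, with -1.5 kcal/mol as its median; the step told here lies inside that range. A margin of 0.4 kcal/mol around the electronic barrier less 1.5 kcal/mol took in at least four in five of these steps: keep it for a further step. Here: 39.1 kcal/mol less 1.5 kcal/mol leaves 37.6 kcal/mol, against 37.7 kcal/mol computed: 0.1 kcal/mol apart, inside the margin.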